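Start with what sits on the reacting atoms in `O[C:1](O)=[O:6].N/[CH:8]=[CH:3]\O>>N[C@@H:8]1[O:6][C:1](O)(O)[C@@H:3]1O`. A carbon-carbon bond forms, a carbon-oxygen bond forms, a carbon-carbon double bond becomes a single bond and a carbon-oxygen double bond becomes a single bond: this pattern the step shares with the other members of its class, steps that start from two molecules, all from a public data set, all recomputed alike. Of a structure only the changing bonds, and which of them have an atom in common, decide on membership; 10 non-hydrogen atoms is the largest member's size.

One molecule is carbonic acid: C1 carries two hydroxyl groups and a double bond to O6, and it has no hydrogen of its own. The other is a two-carbon alkene with one group on each end: C8 bears an amino group and one hydrogen, C3 bears a hydroxyl group and one hydrogen. The four reacting atoms are C1 and O6 from the acid, C3 and C8 from the alkene. The two molecules join crosswise: the acid carbon C1 bonds to the alkene carbon with the hydroxyl group, and the acid oxygen O6 bonds to the alkene carbon with the amino group. C1-C3 forms and O6-C8 forms in the same step, while C3-C8 drops to a single bond and C1-O6 drops to a single bond. The product has a new four-membered ring of three carbons and one oxygen, with O6 as the link between C1 and C8. In it C1 bears two hydroxyl groups, C3 bears a hydroxyl group and a hydrogen, and C8 bears an amino group and a hydrogen.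

Counted from the separated molecules: electronic energies, gas phase, geometries from B3LYP-D3(BJ)/def2-SVP throughout. From B3LYP-D3(BJ)/def2-SVP to ωB97M-V/def2-TZVP this step's barrier goes from 30.3 kcal/mol to 29.1 kcal/mol: by -1.2 kcal/mol. The 193 steps of its class computed alike show +1.0 kcal/mol in the median for that change, eight of ten between -0.5 kcal/mol and +3.1 kcal/mol: this step lies under the lower end of that span. A median move of +1.0 kcal/mol is less than the scatter around it: the allowance counts for more than the median; take the barrier at B3LYP-D3(BJ)/def2-SVP of a next step computed alike and add the median of its class; the barrier at ωB97M-V/def2-TZVP should lie within 2.1 kcal/mol of that: in the class itself that held for eight of ten or more of the steps. With nothing added this step's barriers at B3LYP-D3(BJ)/def2-SVP and at ωB97M-V/def2-TZVP lie 1.2 kcal/mol apart; the class's median added gives a sum of 31.3 kcal/mol, 2.2 kcal/mol away: outside the allowance; on this step the median added makes the miss larger, not smaller. This step is itself among the 193 steps counted.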